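What happens to the bonds in this step, `C[S@:2](=[O:1])[CH2:7]/[CH:4]=[CH:9]/c1ccco1>>C[S:2][O:1][C@H:9](c1ccco1)[CH:4]=[CH2:7]`?

Let us begin with what the drawing shows at the reacting atoms. In the reactant, `C[S@:2](=[O:1])[CH2:7]/[CH:4]=[CH:9]/c1ccco1`, S2 is a stereocentre bearing a methyl group, the oxygen O1 and the methylene carbon C7. C7 is joined to C4, and C4 is double-bonded to C9, which carries a furan ring through the ring carbon next to the ring oxygen.

The step drawn here, read from left to right, is a [2,3]-sigmatropic rearrangement of an allylic sulfoxide or selenoxide (the Mislow-Evans type).

Now take the changes one at a time. The bond C9-O1 forms, and C7-S2 breaks. C4-C7 rises to a double bond, C9-C4 drops to a single bond, and S2-O1 drops to a single bond. At the saddle point, S2, O1, C9, C4 and C7 form a ring of five atoms. In the product, `C[S:2][O:1][C@H:9](c1ccco1)[CH:4]=[CH2:7]`, C9 is a stereocentre bearing a hydrogen, the furan ring, O1 and C4. C7 is a methylene end on C4, and S2 is bonded to the methyl group and O1 alone.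

Each barrier stands above the reactant at its lowest located minimum; every structure stays as optimised in the gas phase; a solvent model changes the energy alone; all barriers rest on electronic energies from B3LYP-D3(BJ)/def2-SVP. From the gas phase to a conductor-like polarizable continuum model of toluene this step's barrier goes from 12.6 kcal/mol to 14.2 kcal/mol, a shift of +1.6 kcal/mol with the change of medium. Among the steps counted for the class, 157 in all, the barrier shifts by a median of +1.5 kcal/mol, in eight of ten steps by +1.0 kcal/mol to +1.8 kcal/mol; this step belongs to those counted and lies within that span. Where a further step of this class comes in, to get the barrier in the conductor-like model of toluene, add 1.5 kcal/mol to the one in the gas phase, the margin being 0.5 kcal/mol, the farthest that the span runs from its median; what the margin covers is the shift's spread among the counted steps, not a model's error. Worked through for this step, 12.6 kcal/mol plus 1.5 kcal/mol equals 14.1 kcal/mol; computed in the conductor-like model of toluene, the barrier is 14.2 kcal/mol, so that 0.1 kcal/mol lies between the two, inside the margin; with nothing added the gap would be 1.6 kcal/mol. On the same geometries the more reliable ωB97M-V/def2-TZVP gives this step a gas-phase barrier of 25.8 kcal/mol.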